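Seeing `C/[C:7](O)=[N:3]/C[CH2:8][CH:4]=O>>C[C@:7](O)([N:3]1C[CH2:8]1)[CH:4]=O`, the forecaster thought of a chain rewritten in one motion. The forecaster pictured the formyl group passing from C8 to C7 with N3 closing onto the vacated C8.

What do the structures themselves say? The chain runs from N3 through one methylene carbon to C8 and on to the aldehyde carbon C4. N3 is doubly bonded to C7, and C7 also carries a methyl group and a hydroxyl group. On the product side C7 bears four groups: the methyl group, the hydroxyl group, the formyl group of C4 and N3. N3 now stands in a three-membered ring with C8 and the methylene carbon. So C7-C4 forms, C8-N3 forms, C8-C4 breaks, and C7-N3 drops to a single bond.

How high should the barrier be? The forecaster reasoned that a carbon-carbon single bond would have to break in the same motion. It reasoned that the conjugation linking the hydroxyl group, the carbon-nitrogen double bond and the nitrogen lone pair would be lost, though it was mistaken to include that lone pair, which is orthogonal to the π system. The forecaster expected the three-membered ring to be costly to build. From these three costs the forecaster inferred one figure for the barrier in electronic energy.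

Where on the path should the transition state lie? The forecaster argued that the saturated product would lie above the reactant in energy. It reasoned that such a step would push the transition state toward the product side. The forecaster concluded that the transition state would be late.

What should the forming bonds look like there? The forecaster expected both of them to be fairly short in a product-like geometry. It expected C8-N3 to be the shorter of the two because ring closure onto nitrogen should be more advanced. The forecaster assigned a length to each of these bonds.

Now to the optimised structures, and to the new bond at C7. The calculation has a C7-C4 distance of 1.53 Å at the product end of the path and a C7-C4 distance of 1.70 Å at the transition state. The forecast of 2.05 Å for C7-C4 was 0.35 Å too long.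

What of the ring closure at nitrogen? The optimised structures have a C8-N3 distance of 1.45 Å at the product end of the path and a C8-N3 distance of 1.94 Å at the transition state. The forecast of 1.95 Å for C8-N3 was 0.01 Å too long, which counts as a hit.

The bond that breaks completes the set of three. The computed path has a C8-C4 distance of 1.50 Å at the reactant end of the path and a C8-C4 distance of 1.92 Å at the transition state.

By bond order is meant the Wiberg bond order in the IAO basis, by charge the IAO charge, at B3LYP-D3(BJ)/def2-SVP. How far, then, has each bond come? The saddle point carries a C7-C4 bond order of 0.66 at the transition state and a C8-N3 bond order of 0.31. The bond that breaks has a C8-C4 bond order of 0.57, and the drawn double bond has a C7-N3 bond order of 1.12. Two atoms of the new bonds can be followed by their charges. The calculation puts -0.39 e on N3 at the reactant end of the path and -0.15 e on N3 at the transition state. Beside these stand 0.28 e on C4 at the reactant end of the path and 0.18 e on C4 at the transition state. Bond by bond, C7-C4 has made 72% of its change in bond order, C8-N3 has made 31% of its change in bond order and C8-C4 has made 44% of its change in bond order. The guess that C8-N3 would be the shorter and more advanced of the two forming bonds does not hold. The three forming and breaking bonds have made 49% of their change in bond order on average, with a synchronicity of 0.77 at the transition state. The blind forecast that the transition state would be late does not hold: this is a central transition state. Along the path the bonds change in one stage, and along the path C7-C4 changes before C8-N3.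

What remains is the energy of the step. The level is ωB97M-V/def2-TZVP//B3LYP-D3(BJ)/def2-SVP in the gas phase and the energies are given in electronic energy, unless something else is named; a barrier is counted from the minimum at the reactant end of the path. The two ends of the path are separated by a reaction energy in electronic energy between the minima at the two ends of the path at ωB97M-V/def2-TZVP//B3LYP-D3(BJ)/def2-SVP in the gas phase that comes to 25.8 kcal/mol. The saddle point comes next. Keeping the structures of the saddle point and of the minima on both sides as B3LYP-D3(BJ)/def2-SVP gave them, the barrier in electronic energy above the minimum at the reactant end of the path in the gas phase is 97.8 kcal/mol at B3LYP-D3(BJ)/def2-SVP, 97.4 kcal/mol at M06-2X/def2-TZVP and 97.7 kcal/mol at ωB97M-V/def2-TZVP. The blind forecast of 62.0 kcal/mol for the barrier in electronic energy above the minimum at the reactant end of the path at ωB97M-V/def2-TZVP//B3LYP-D3(BJ)/def2-SVP in the gas phase was 35.7 kcal/mol too low.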